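At the reactant end of the path stand two molecules. One is the azide `COC[N:5]=[N+:4]=[N-:2]`, a chain of three nitrogen atoms, N5, N4 and N2, in which N5 carries the methoxymethyl group, N4 holds the formal positive charge and N2 holds the formal negative charge. The other is the alkene `N#CC[CH:8]=[CH2:6]`, in which C8 carries the cyanomethyl group and C6 is the methylene end of the double bond.

The step as drawn is `COC[N:5]=[N+:4]=[N-:2].N#CC[CH:8]=[CH2:6]>>COC[N:5]1[N:4]=[N:2][CH2:6][C@H:8]1CC#N`. As drawn, from left to right, this step is a 1,3-dipolar cycloaddition of an azide to an alkene. N5-C8 forms, and N2-C6 forms. These new bonds tie each end of the nitrogen chain to one carbon of the alkene. The product as drawn holds a ring of five atoms. In it the methoxymethyl group stays on N5 and the cyanomethyl group stays on C8. N5-N4 drops to a single bond, and C8-C6 drops to a single bond. The cyano group and the ether oxygen appear in the product just as they appear in the reactants.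

Unless something else is named, an energy here is an electronic energy at B3LYP-D3(BJ)/def2-SVP in the gas phase and a barrier is counted from the complex of the two partners. By bond order is meant the Wiberg bond order in the IAO basis. What distances and bond orders do the atom pairs of N5-C8 and N2-C6 have at a point on the climb? 26% of the way along the stretch of the path in which the bonds change, the electronic energy at B3LYP-D3(BJ)/def2-SVP in the gas phase lies 15.3 kcal/mol above the complex of the two partners; N5-C8 measures 2.34 Å (bond order 0.15), N2-C6 measures 2.34 Å (0.17).

The path runs in one stage. Where does the transition state lie? 45% of the stretch of the path in which the bonds change lies before the transition state.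

How high does the transition state stand? The calculation finds a barrier of 18.2 kcal/mol above the complex of the two partners, in electronic energy at B3LYP-D3(BJ)/def2-SVP in the gas phase. Beside it stands a barrier of 23.1 kcal/mol above the complex of the two partners, in electronic energy at ωB97M-V/def2-TZVP//B3LYP-D3(BJ)/def2-SVP in the gas phase.

How far have the bond changes come at the transition state? Judged by how far the bond changes have come at the transition state, 35% on average (under 40% early, over 60% late), the transition state is early; the per cent of the stretch says where it lies on the way, which is another measure.

In the ring as drawn, N5-C8 and N2-C6 are single bonds. What lengths and bond orders do these two bonds carry on the far side of the transition state? 77% of the way along the stretch of the path in which the bonds change, the electronic energy at B3LYP-D3(BJ)/def2-SVP in the gas phase lies 3.5 kcal/mol above the complex of the two partners; N5-C8 measures 1.84 Å (bond order 0.71), N2-C6 measures 1.76 Å (0.80).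

The point at 77% of that stretch is not the path's end: its energy stands 27.9 kcal/mol above the minimum at the product end of the path. The computed step has a reaction energy that comes to -24.4 kcal/mol between the minima at the two ends of the path, in electronic energy at B3LYP-D3(BJ)/def2-SVP in the gas phase.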